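`COc1cccc([S@@:5](=[O:4])[S:9][CH:8](C)C)c1`

Ring first. At the saddle point the reacting atoms H8, C8, S9, S5 and O4 form a ring of five atoms, in the step `COc1cccc([S@@:5](=[O:4])[S:9][CH:8](C)C)c1>>COc1cccc([S:5][OH:4])c1.C[C:8](C)=[S:9]`. Reading the left side: S5 holds O4 by a double bond and S9 by a single bond, and C8 holds S9, H8 and two methyl groups. Reading across: H8-O4 forms, H8-C8 breaks and S9-S5 breaks. As drawn, C8-S9 rises to a double bond and S5-O4 drops to a single bond. The products are `COc1cccc([S:5][OH:4])c1`, with the former H8 on O4, and `CC(C)=S`.

As drawn, from left to right, this step is a syn elimination of a thiosulfinate over five centres, giving a thiocarbonyl compound and a sulfenic acid.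

Note on the structures: the saddle point and the minima on both sides were optimised at B3LYP-D3(BJ)/def2-SVP. Every other level in these notes is a single point on those structures. What I want to keep: how high is the barrier on these structures, what does each other level do to that number, and what reaction energy goes with each level?

The setting, unless another is named: electronic energy, B3LYP-D3(BJ)/def2-SVP, the gas phase, with a barrier measured from the reactant at its lowest located minimum.

Shifts come before the barriers. A change of basis set alone comes up in the opening case: set against B3LYP-D3(BJ)/def2-SVP, B3LYP-D3(BJ)/def2-TZVP//B3LYP-D3(BJ)/def2-SVP raises the barrier, counted from the reactant at its lowest located minimum, by 7.9 kcal/mol; both barriers are in electronic energy in the gas phase. Now a change of functional on the same basis set: set against B3LYP-D3(BJ)/def2-SVP, PBE0-D3(BJ)/def2-SVP//B3LYP-D3(BJ)/def2-SVP moves the barrier, counted from the reactant at its lowest located minimum, by 0.7 kcal/mol: the two values count as about the same; both barriers are in electronic energy in the gas phase.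

Three levels remain, and they share one functional and differ in basis set. Taking the basis sets in turn, set against B3LYP-D3(BJ)/def2-SVP, M06-2X/6-31G(d)//B3LYP-D3(BJ)/def2-SVP raises the barrier, counted from the reactant at its lowest located minimum, by 5.8 kcal/mol; both barriers are in electronic energy in the gas phase. For the second of the three, set against B3LYP-D3(BJ)/def2-SVP, M06-2X/6-311+G(d,p)//B3LYP-D3(BJ)/def2-SVP raises the barrier, counted from the reactant at its lowest located minimum, by 5.0 kcal/mol; both barriers are in electronic energy in the gas phase. For the third, set against B3LYP-D3(BJ)/def2-SVP, M06-2X/def2-TZVP//B3LYP-D3(BJ)/def2-SVP raises the barrier, counted from the reactant at its lowest located minimum, by 10.2 kcal/mol; both barriers are in electronic energy in the gas phase.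

Now the barriers themselves, in that same sequence. The reference point is an 18.1 kcal/mol barrier in electronic energy above the reactant at its lowest located minimum at B3LYP-D3(BJ)/def2-SVP in the gas phase. The change of basis set comes with a 26.0 kcal/mol barrier in electronic energy above the reactant at its lowest located minimum at B3LYP-D3(BJ)/def2-TZVP//B3LYP-D3(BJ)/def2-SVP in the gas phase. The change of functional comes with an 18.8 kcal/mol barrier in electronic energy above the reactant at its lowest located minimum at PBE0-D3(BJ)/def2-SVP//B3LYP-D3(BJ)/def2-SVP in the gas phase. Among the three levels with the shared functional, the calculation has a 23.9 kcal/mol barrier in electronic energy above the reactant at its lowest located minimum at M06-2X/6-31G(d)//B3LYP-D3(BJ)/def2-SVP in the gas phase. Next stands a 23.1 kcal/mol barrier in electronic energy above the reactant at its lowest located minimum at M06-2X/6-311+G(d,p)//B3LYP-D3(BJ)/def2-SVP in the gas phase. The third of them has a 28.3 kcal/mol barrier in electronic energy above the reactant at its lowest located minimum at M06-2X/def2-TZVP//B3LYP-D3(BJ)/def2-SVP in the gas phase.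

Now the reaction energies, again in the same sequence of levels. The reference here is a reaction energy of 12.2 kcal/mol in electronic energy between the separate, relaxed molecules of the two sides at B3LYP-D3(BJ)/def2-SVP in the gas phase. With the basis set changed, the step has a reaction energy of 19.4 kcal/mol in electronic energy between the separate, relaxed molecules of the two sides at B3LYP-D3(BJ)/def2-TZVP//B3LYP-D3(BJ)/def2-SVP in the gas phase. With the functional changed, it has a reaction energy of 14.6 kcal/mol in electronic energy between the separate, relaxed molecules of the two sides at PBE0-D3(BJ)/def2-SVP//B3LYP-D3(BJ)/def2-SVP in the gas phase. The three levels with the shared functional open with a reaction energy of 10.2 kcal/mol in electronic energy between the separate, relaxed molecules of the two sides at M06-2X/6-31G(d)//B3LYP-D3(BJ)/def2-SVP in the gas phase. Next stands a reaction energy of 6.9 kcal/mol in electronic energy between the separate, relaxed molecules of the two sides at M06-2X/6-311+G(d,p)//B3LYP-D3(BJ)/def2-SVP in the gas phase. The third of them has a reaction energy of 15.3 kcal/mol in electronic energy between the separate, relaxed molecules of the two sides at M06-2X/def2-TZVP//B3LYP-D3(BJ)/def2-SVP in the gas phase.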